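Question: how high is the barrier of the step drawn below, and what becomes of that number when the level of theory and the medium are varied?

The step as drawn is `C[C:6](=[CH2:3])[CH-:5][N+:9](C#N)=[CH2:4]>>C[C:6]1=[CH:5][N:9](C#N)[CH2:4][CH2:3]1`. On the left, C3 is a methylene end, doubly bonded to C6. C6 carries a methyl group and is joined to C5, a carbon with one hydrogen and a formal negative charge. C5 is joined to N9, which carries the cyano group and a formal positive charge. N9 is doubly bonded to C4, the second methylene end. C3 and C4 thus stand at the two ends of a chain of five atoms, and these two ends are the atoms that meet. The new bond is C4-C3. In the drawn product, C5-C6 rises to a double bond, while N9-C4 and C6-C3 each drop to a single bond. The formal charges are gone on the right. The product `CC1=CN(C#N)CC1` holds a five-membered ring, with the cyano group still on its nitrogen and the methyl group still on its carbon of the ring double bond.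

As drawn, from left to right, this step is a 1,5-electrocyclisation of a C-vinyl azomethine ylide.

How high is the saddle point between these two structures? How far does that height move with the level of theory, and how far with a solvent around the molecule?

One convention comes first: energies are given in electronic energy at ωB97M-V/def2-TZVP//B3LYP-D3(BJ)/def2-SVP in the gas phase and a barrier is counted from the reactant at its lowest located minimum, unless something else is named. The calculation finds a barrier of 4.9 kcal/mol in electronic energy above the reactant at its lowest located minimum at ωB97M-V/def2-TZVP//B3LYP-D3(BJ)/def2-SVP in the gas phase for this step.

The geometries can stay as they are while the level of theory changes. The barrier in electronic energy above the reactant at its lowest located minimum in the gas phase, always with the saddle point and the minima on both sides as optimised at B3LYP-D3(BJ)/def2-SVP, comes to 5.2 kcal/mol at B3LYP-D3(BJ)/def2-SVP, 4.7 kcal/mol at B3LYP/6-31G(d), 4.6 kcal/mol at M06-2X/6-31G(d), 5.0 kcal/mol at ωB97X-D/6-311+G(d,p) and 4.9 kcal/mol at ωB97M-V/def2-TZVP. Each of these levels can also be set against the level of the geometry itself. For a start, in electronic energy in the gas phase, the change from B3LYP-D3(BJ)/def2-SVP to B3LYP/6-31G(d)//B3LYP-D3(BJ)/def2-SVP moves the barrier, counted from the reactant at its lowest located minimum, by 0.5 kcal/mol: the two values count as about the same. Next, in electronic energy in the gas phase, the change from B3LYP-D3(BJ)/def2-SVP to M06-2X/6-31G(d)//B3LYP-D3(BJ)/def2-SVP moves the barrier, counted from the reactant at its lowest located minimum, by 0.6 kcal/mol: the two values count as about the same. The third comparison is this: in electronic energy in the gas phase, the change from B3LYP-D3(BJ)/def2-SVP to ωB97X-D/6-311+G(d,p)//B3LYP-D3(BJ)/def2-SVP moves the barrier, counted from the reactant at its lowest located minimum, by 0.2 kcal/mol: the two values count as about the same.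

Two solvents remain, each in two continuum models. With the first solvent, the barrier, counted from the reactant at its lowest located minimum, moves by 0.9 kcal/mol on the way from the gas phase into a conductor-like polarizable continuum model of acetonitrile, at B3LYP-D3(BJ)/def2-SVP, in electronic energy: the two values count as about the same. In its second model, the barrier, counted from the reactant at its lowest located minimum, falls by 1.6 kcal/mol on the way from the gas phase into the SMD (solvation model based on density) continuum model of acetonitrile, at B3LYP-D3(BJ)/def2-SVP, in electronic energy. Turning to the other solvent, the barrier, counted from the reactant at its lowest located minimum, moves by 0.5 kcal/mol on the way from the gas phase into a conductor-like polarizable continuum model of toluene, at B3LYP-D3(BJ)/def2-SVP, in electronic energy: the two values count as about the same. In the second model of that solvent, the barrier, counted from the reactant at its lowest located minimum, moves by 1.0 kcal/mol on the way from the gas phase into the SMD (solvation model based on density) continuum model of toluene, at B3LYP-D3(BJ)/def2-SVP, in electronic energy: the two values count as about the same.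

Where does the step lead? The step shows a reaction energy of -56.1 kcal/mol in electronic energy between the minima at the two ends of the path at B3LYP-D3(BJ)/def2-SVP in the gas phase. It has a reaction energy of -62.2 kcal/mol in electronic energy between the minima at the two ends of the path at ωB97M-V/def2-TZVP//B3LYP-D3(BJ)/def2-SVP in the gas phase.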